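Look at the labels in `CC[C:1](/[CH:2]=[N:3]/c1ccc(C(C)=O)cc1)=[N+:4]=[N-:7]>>CC[c:1]1[cH:2][n:3](-c2ccc(C(C)=O)cc2)[n:7][n:4]1` and ask which bonds have to be made and which have to be broken. As drawn, from left to right, this step is a ring closure of an alpha-diazoimine to a 1,2,3-triazole. One bond has to be made, N3-N7, and no link between two atoms has to be broken.

What do you have on the left? It is an open chain with a diazo group and an imine side by side. C1 carries an ethyl group and is double-bonded to N4, and N4 is double-bonded to N7. The drawing puts a formal plus charge on N4 and a formal minus charge on N7, the end of the chain. C1 is also singly bonded to C2, which carries one hydrogen and is double-bonded to N3. N3 bears a phenyl ring with an acetyl group in the para position.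

And on the right? You have a neutral molecule with a five-membered ring. That ring runs C1, C2, N3, N7, N4 and back to C1, closed by the new bond. What happens to the bonds next to it? C2-C1 rises to a double bond, and N3-C2 and C1-N4 each drop to a single bond. N3 now has three neighbours: C2, N7 and the phenyl ring. N7, the end atom on the left, now has two neighbours, N3 and N4.

One set of geometries, optimised at B3LYP-D3(BJ)/def2-SVP, serves both levels; reaction energies are differences between the minima at the two ends of the path; the comparison is of electronic energies in the gas phase. This step's reaction energy is -22.3 kcal/mol at M06-2X/def2-TZVP and -24.7 kcal/mol at ωB97M-V/def2-TZVP; the shift is -2.4 kcal/mol. For this class (39 counted steps), the shift has its median at -2.5 kcal/mol; -2.6 kcal/mol to -2.3 kcal/mol holds eight of ten; this step, not one of those counted, lies inside that span. On a further step of the class, the estimate of the reaction energy at ωB97M-V/def2-TZVP is the value at M06-2X/def2-TZVP less 2.5 kcal/mol, allowing 0.2 kcal/mol (how far that span reaches from its median); what the margin covers is the shift's spread among the counted steps, not the error of either level. On this step: -22.3 kcal/mol less 2.5 kcal/mol gives -24.8 kcal/mol, against -24.7 kcal/mol at ωB97M-V/def2-TZVP, 0.1 kcal/mol away, inside the margin; if the 2.5 kcal/mol is left out, the gap comes to 2.4 kcal/mol.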